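Both reactants are open chains with an azide on an imine carbon: the tert-butyl member `C/[N:2]=[C:6](/[N:7]=[N+:9]=[N-:5])C(C)(C)C` and the 3-pyridyl member `C/[N:2]=[C:6](/[N:7]=[N+:9]=[N-:5])c1cccnc1`. In each, C6 is doubly bonded to N2, which bears a methyl group, and singly bonded to N7, the inner end of the azide chain N7, N9, N5. Closure joins the two nitrogen ends of the open chain: N2-N5 forms, C6-N7 gains double-bond character, and N2-C6 and N7-N9 each drop to a single bond. The product is a five-membered ring of one carbon and four nitrogens. The methyl group is the same in both members. The one change is the group on C6, an atom inside the reacting chain and a direct neighbour of N2, one end of the new bond.

The forecaster reasoned that the closure would depend on how readily the lone pair of N2 could be pushed onto N5. The forecaster thought that the tert-butyl group would act as a pure sigma donor and make N2 a better nucleophile toward N5. Having no pi system, that group should lose no conjugation as the chain bends. The forecaster argued that the 3-pyridyl group would pull density away from N2 as a mild pi acceptor and a weak inductive acceptor. The forecaster expected its conjugation with the carbon-nitrogen double bond to favour the open form over the transition state. Both effects should push its barrier upward. The forecaster concluded that the tert-butyl member would have the lower barrier and that the gap would be clear.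

The level is ωB97M-V/def2-TZVP//B3LYP-D3(BJ)/def2-SVP in the gas phase and the energies are given in electronic energy, unless something else is named; a barrier is counted from the reactant at its lowest located minimum. The blind forecast that the tert-butyl member would have the lower barrier holds: the barrier in electronic energy above the reactant at its lowest located minimum at ωB97M-V/def2-TZVP//B3LYP-D3(BJ)/def2-SVP in the gas phase for the tert-butyl member, 12.3 kcal/mol, is lower than that for the 3-pyridyl member, 13.8 kcal/mol. As a difference between the two members, the barrier in electronic energy above the reactant at its lowest located minimum at ωB97M-V/def2-TZVP//B3LYP-D3(BJ)/def2-SVP in the gas phase of the tert-butyl member lies 1.5 kcal/mol below that of the 3-pyridyl member. For the size of that difference, the blind forecast of 2.0 kcal/mol for the gap by which the tert-butyl member would lie below the other, both barriers taken in electronic energy above the reactant at its lowest located minimum at ωB97M-V/def2-TZVP//B3LYP-D3(BJ)/def2-SVP in the gas phase, came out 0.5 kcal/mol too large, which counts as a hit.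

Now the two transition states. Bond orders are Wiberg bond orders in the IAO basis and charges are IAO charges, at B3LYP-D3(BJ)/def2-SVP. The transition state is early in both members. The group on C6 stands beside N2. How long is N2-N5 at each saddle point? The optimised structures have N2-N5 at 2.23 Å at the transition state of the tert-butyl member, and N2-N5 at 2.20 Å at the transition state of the 3-pyridyl member. At the two atoms of that bond, the two members are about the same in the charge on N2 and the charge on N5, all at the transition state.

The step ends in the closed ring. The reaction energy in electronic energy between the separate, relaxed molecules of the two sides at ωB97M-V/def2-TZVP//B3LYP-D3(BJ)/def2-SVP in the gas phase for the tert-butyl member, -26.8 kcal/mol, is lower than that for the 3-pyridyl member, -23.3 kcal/mol. A second pair of barriers completes the comparison. The barrier in electronic energy above the reactant at its lowest located minimum at B3LYP-D3(BJ)/def2-SVP in the gas phase for the tert-butyl member, 11.7 kcal/mol, is lower than that for the 3-pyridyl member, 13.0 kcal/mol.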